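We start with what stands on the board before anything changes: `[H]/[N:5]=[CH:6]\C.O=[CH:7][NH:8]O>>C[C@@H:6]([NH:5][NH:8]O)[CH:7]=O`. On the left are two small molecules, an imine of acetaldehyde with a hydrogen on its nitrogen, and a formyl group joined to a nitrogen that carries a hydroxyl group. In the drawing C6-C7 forms, N5-N8 forms, and N8-C7 breaks. In the calculation the reactant end of the path is one complex in which the two partners lie side by side.

Reactant end of the path, transition state, product end: in that order, the labelled atoms' IAO charges, at B3LYP-D3(BJ)/def2-SVP, in e: C7 0.29, 0.26, 0.27; N8 -0.14, -0.10, -0.16; N5 -0.44, -0.27, -0.29; C6 0.06, -0.07, -0.04.

C6 is the imine carbon, with the methyl group on one side and the imine nitrogen on the other, and on the way to the transition state C6 has become more negative by 0.13 e: the largest such shift among the labelled atoms. N5 is that imine nitrogen, bonded to C6 and to one hydrogen, and the largest shift toward positive charge among the labelled atoms on the way to the transition state is N5's: 0.17 e. Of the whole shift in charge on the labelled atoms the larger part lies before the transition state.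

The Wiberg bond orders (IAO basis, at B3LYP-D3(BJ)/def2-SVP) of the bonds that change, again at the reactant end of the path, the transition state and the product end: C6-C7 0.00, 0.56, 0.96; N5-N8 0.00, 0.43, 1.07; N8-C7 1.25, 0.82, 0.01; C6-N5 1.98, 1.28, 0.99.

C7 is the formyl carbon and N8 the nitrogen next to it, the one that bears the hydroxyl group; these two, with C6 and N5, make up the ring of four atoms at the transition state. For the bonds of that ring we read that at the transition state C6-C7, which forms, has gone through 58% of its change in bond order, the most among the bonds that form or break, and N8-C7, which breaks, through 35%, the least.

Reactant end of the path, transition state, product end: in that order, the sum of the Wiberg orders of the changing bonds that end at one atom: C6 (C6-C7 and C6-N5): 1.98, 1.84, 1.95, the transition state's the lowest of the three; N5 (N5-N8 and C6-N5): 1.98, 1.71, 2.06, the transition state's the lowest of the three.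

For the formyl group to leave N8 and end up on C6, the computed cost is a barrier in electronic energy above the separated molecules at ωB97M-V/def2-TZVP//B3LYP-D3(BJ)/def2-SVP in the gas phase that comes to 70.6 kcal/mol.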